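`CC(C)(C)[CH2:5][S:1][S@@:7](C)=[O:9]`

I start with the drawing. C5 carries H5, another hydrogen, a tert-butyl group and S1. S1 is bonded to S7. S7 carries a methyl group and a double bond to O9. I write the step out: `CC(C)(C)[CH2:5][S:1][S@@:7](C)=[O:9]>>C[S:7][OH:9].CC(C)(C)[CH:5]=[S:1]`.

The step drawn here, read from left to right, is a syn elimination of a thiosulfinate over five centres, giving a thiocarbonyl compound and a sulfenic acid.

Now the bonds. H5-O9 forms. H5-C5 breaks. S1-S7 breaks. C5-S1 rises to a double bond. S7-O9 drops to a single bond. The reacting atoms form a ring of five atoms at the transition state.

What would one expect from these structures? The forecaster reasoned that a weak sulfur-sulfur bond should ease the barrier. The forecaster judged the sulfinyl oxygen to be a good internal base. The hydrogen transfer should then be undemanding. The forecaster reasoned that the breaking of the sulfur-sulfur bond and the making of a weak carbon-sulfur pi bond would set the barrier. The thiocarbonyl product should be a high-energy species. The forecaster argued that weak bonds would be made at the expense of a sulfur-sulfur bond and a carbon-hydrogen bond. The step should therefore be uphill overall.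

Now I need energies. Energies are given in electronic energy at ωB97M-V/def2-TZVP//B3LYP-D3(BJ)/def2-SVP in the gas phase, unless something else is named, and a barrier is counted from the reactant at its lowest located minimum.

I go to the saddle point. The calculation places it at a barrier of 27.3 kcal/mol in electronic energy above the reactant at its lowest located minimum at ωB97M-V/def2-TZVP//B3LYP-D3(BJ)/def2-SVP in the gas phase. The blind forecast of 30.0 kcal/mol for the barrier in electronic energy above the reactant at its lowest located minimum at ωB97M-V/def2-TZVP//B3LYP-D3(BJ)/def2-SVP in the gas phase came out 2.7 kcal/mol too high.

Where does the count start? The minimum at the reactant end of the path is a starting point of its own. From it I read a barrier of 27.3 kcal/mol in electronic energy above the minimum at the reactant end of the path at ωB97M-V/def2-TZVP//B3LYP-D3(BJ)/def2-SVP in the gas phase.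

Next I keep the geometries and change the method. On the geometries optimised at B3LYP-D3(BJ)/def2-SVP, the saddle point's and those of the minima on both sides, the barrier in electronic energy above the reactant at its lowest located minimum in the gas phase comes to 16.5 kcal/mol at B3LYP-D3(BJ)/def2-SVP, 25.2 kcal/mol at M06-2X/def2-TZVP, 24.5 kcal/mol at PBE0-D3(BJ)/def2-TZVP, 27.6 kcal/mol at ωB97X-D/def2-TZVP and 27.3 kcal/mol at ωB97M-V/def2-TZVP.

I measure each method against the one that made the geometries. In electronic energy in the gas phase, the change from B3LYP-D3(BJ)/def2-SVP to M06-2X/def2-TZVP//B3LYP-D3(BJ)/def2-SVP raises the barrier, counted from the reactant at its lowest located minimum, by 8.7 kcal/mol. Next, in electronic energy in the gas phase, the change from B3LYP-D3(BJ)/def2-SVP to PBE0-D3(BJ)/def2-TZVP//B3LYP-D3(BJ)/def2-SVP raises the barrier, counted from the reactant at its lowest located minimum, by 8.0 kcal/mol. Then, in electronic energy in the gas phase, the change from B3LYP-D3(BJ)/def2-SVP to ωB97X-D/def2-TZVP//B3LYP-D3(BJ)/def2-SVP raises the barrier, counted from the reactant at its lowest located minimum, by 11.1 kcal/mol.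

Solvent comes last. I take the two acetonitrile models in turn. Going from the gas phase to a conductor-like polarizable continuum model of acetonitrile at B3LYP-D3(BJ)/def2-SVP, in electronic energy, raises the barrier, counted from the reactant at its lowest located minimum, by 1.2 kcal/mol. Then, going from the gas phase to the SMD (solvation model based on density) continuum model of acetonitrile at B3LYP-D3(BJ)/def2-SVP, in electronic energy, moves the barrier, counted from the reactant at its lowest located minimum, by 0.6 kcal/mol, which counts as about the same.

I go on to the other solvent. Going from the gas phase to a conductor-like polarizable continuum model of toluene at B3LYP-D3(BJ)/def2-SVP, in electronic energy, moves the barrier, counted from the reactant at its lowest located minimum, by 0.6 kcal/mol, which counts as about the same. Then, going from the gas phase to the SMD (solvation model based on density) continuum model of toluene at B3LYP-D3(BJ)/def2-SVP, in electronic energy, moves the barrier, counted from the reactant at its lowest located minimum, by 0.1 kcal/mol, which counts as about the same.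

Where does the step lead? The path ends with a 16.6 kcal/mol reaction energy in electronic energy between the minima at the two ends of the path at ωB97M-V/def2-TZVP//B3LYP-D3(BJ)/def2-SVP in the gas phase. I also note an 8.3 kcal/mol reaction energy in electronic energy between the minima at the two ends of the path at B3LYP-D3(BJ)/def2-SVP in the gas phase. I finish the count with a 20.4 kcal/mol reaction energy in electronic energy between the separate, relaxed molecules of the two sides at ωB97M-V/def2-TZVP//B3LYP-D3(BJ)/def2-SVP in the gas phase. The blind forecast of 14.0 kcal/mol for the reaction energy in electronic energy between the separate, relaxed molecules of the two sides at ωB97M-V/def2-TZVP//B3LYP-D3(BJ)/def2-SVP in the gas phase came out 6.4 kcal/mol too low.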